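The bonds that have to change stand in `N#CC[C:1](CC#N)=[S+:7][O-:4].FC(F)(F)OC[C:9]#[CH:2]>>N#CC[C:1]1(CC#N)[S:7][O:4][CH:2]=[C:9]1COC(F)(F)F`: C1-C9 forms, joining the carbon of the sulfur-bearing reactant to the internal carbon of the alkyne, and O4-C2 forms, joining the oxygen of that reactant to the terminal carbon of the alkyne. In the same step C1-S7 drops to a single bond, and C9-C2, drawn triple in the alkyne, drops to a double bond. In the sulfur-bearing reactant, C1 is double-bonded to S7, S7 carries a formal positive charge, and O4, singly bonded to S7, carries a formal negative charge. C1 bears two cyanomethyl groups, each a methylene unit ending in a cyano group. The other reactant is a terminal alkyne: C2 bears a hydrogen, and C9 bears a methylene group whose oxygen holds a trifluoromethyl group. The product contains a new ring of five atoms, in which sulfur and oxygen are neighbours. C1 now carries four single bonds, with S7 and C9 as its neighbours in the ring, C2 bears O4 beside its hydrogen, and the formal charges on S7 and O4 are absent. We have computed 36 reactions of this reaction's class ourselves and counted them into a card (a summary in numbers, counted over reactions of one class); as drawn, each of them is a 1,3-dipolar cycloaddition of a sulfine (a thiocarbonyl oxide) to an alkyne; these reactions all pair a thiocarbonyl S-oxide with a terminal alkyne; of each the card counts the path that bonds the substituted carbon of the alkyne to the carbon end of the dipole. All energies here are electronic, at ωB97M-V/def2-TZVP//B3LYP-D3(BJ)/def2-SVP in the gas phase, and a barrier is measured from the separated molecules. The barriers on the card centre on a median of 22.4 kcal/mol and, for eight of ten, stay between 17.3 kcal/mol and 25.4 kcal/mol. Tried on its own members, each left out in turn, the median of the others misses the calculated barrier by 3.2 kcal/mol on the mean; 31% of these estimates lie within two kcal/mol. Without this reaction in the count the card's median, its estimate, is 23.0 kcal/mol. The calculation on this reaction itself puts the barrier at 21.3 kcal/mol. Of the card's barriers eight in ten fill a range, and this one lies inside it. The estimate missed by 1.7 kcal/mol, too high; that is smaller than the card's mean error of 3.2 kcal/mol. At the saddle point, eight of ten of the card's reactions show C1-C9 at 2.26 Å to 2.40 Å; estimate 2.32 Å, calculation 2.30 Å; eight of ten of the card's reactions show O4-C2 at 1.99 Å to 2.11 Å; estimate 2.05 Å, calculation 2.11 Å.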